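The forecaster began from the reaction `c1c[nH]c2nc(C3CC[NH:6][CH2:9]C3)nc-2c1.O=C1c2ccccc2C(=O)[N:4]1[O:8]>>c1c[nH]c2nc([C@@H]3CC[NH:6][CH:9]C3)nc-2c1.O=C1c2ccccc2C(=O)[N:4]1[OH:8]`. The forecaster reasoned that the lone pair on N6 could overlap with the half-filled orbital developing on C9. Read left to right, the step is a hydrogen atom transfer to the phthalimide N-oxyl radical. The forecaster was shown the structures, the bonds that change, the method and what was asked, but no number. As drawn, C9-H9 breaks and H9-O8 forms, while C9 stays bonded to N6 and O8 to N4.

The forecaster argued that this overlap would weaken the bond from C9 to H9 well below that of an ordinary secondary alkane position. It reasoned that the overlap should also give the transition state polar character, since the electron-poor oxyl oxygen would draw density from an electron-rich donor carbon. It expected both effects to lower the barrier. The forecaster thought the remote fused heteroaryl group should have little direct electronic influence on C9.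

The forecaster judged that the oxygen-hydrogen bond formed should be slightly weaker than the carbon-hydrogen bond broken. From this it expected a nearly central transition state, with H9 slightly closer to O8 than to C9. The forecaster reasoned that a carbon-hydrogen bond should be intrinsically longer than an oxygen-hydrogen bond, so C9-H9 should exceed H9-O8 at such a geometry. The forecaster assumed that the partners might be held together before reaction, and that some of this binding would be lost at the saddle point. It reasoned that this loss should add to the barrier, while the polar stabilisation should work against it.

Gas-phase electronic energy is meant, counted from the complex of the two partners. Geometries and energies rest on OrbMol v2, which is a neural network potential. The potential was trained to match ωB97M-V/def2-TZVPD. A small network taught on like steps at the potential's target DFT level adjusted the electronic energies and left the geometries unchanged.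

At C9 the comparison begins with the bond that breaks. The reactant structure has C9-H9 measuring 1.10 Å at the reactant end, and the saddle point has a C9-H9 separation of 1.23 Å at the saddle point. The guess of 1.31 Å for C9-H9 was 0.08 Å too long. Turning to the oxygen, the same saddle point has an H9-O8 distance of 1.44 Å at the saddle. The forecast of 1.21 Å for H9-O8 came out 0.23 Å too short. The product structure has H9-O8 of length 1.02 Å at the path's end.

The neighbouring bonds complete the geometry. For the carbon-nitrogen bond at C9, the three structures give C9-N6 measuring 1.46 Å in the path's first minimum, a C9-N6 distance of 1.40 Å in the transition structure and a C9-N6 distance of 1.39 Å at the end of the path. For the bond between N4 and O8, they give N4-O8 at 1.25 Å at the start of the path, an N4-O8 distance of 1.32 Å in the transition state and an N4-O8 distance of 1.36 Å at the product end of the path.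

The energy of the step remains, and the calculation returns an energy change of -1.0 kcal/mol between the minima at either end, where the products remain together as one complex. The transition state itself brings a barrier that comes to 17.2 kcal/mol. The blind guess of 11.0 kcal/mol for the barrier turned out 6.2 kcal/mol too low. The start is one located arrangement of the partners, in one conformer, which need not be the lowest. Electronic energies include no zero-point energy, while a hydrogen moves in this step. A hydrogen bond that is not drawn joins the former H9 to a ring nitrogen (four bonds from C9) at the end. A hydrogen bond that is not drawn joins a hydrogen on nitrogen that stays on its atom to a carbonyl oxygen (two bonds from N4) at all three points.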